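In `C[B:9](C)[O:3][CH:8]=[CH2:1].Fc1cc(F)cc([CH:5]=[O:4])c1>>C[B:9](C)[O:4][C@H:5](c1cc(F)cc(F)c1)[CH2:1][CH:8]=[O:3]`, C1-C5 and B9-O4 form and O3-B9 breaks. Around these three, C1-C8 drops to a single bond, O4-C5 drops to a single bond and C8-O3 rises to a double bond. Boron passes from O3 to O4 in the same step.

This case sets two aldehydes against the same partner, `[CH2:1]=[CH:8][O:3][B:9](C)C`: `[O:4]=[CH:5]c1cc(F)cc(F)c1`, with a 3,5-difluorophenyl group on C5, and `[O:4]=[CH:5]c1ccccc1Cl`, with a 2-chlorophenyl group on C5. Nothing else differs. The varied group sits directly on a reacting atom: C5 is one end of the new bond C1-C5 and also carries O4, the oxygen that takes up boron. Three questions are open. How high is the barrier in each member? How far has each bond come at the transition state? Where does the step end?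

The energies need a common frame: the level is ωB97M-V/def2-TZVP//B3LYP-D3(BJ)/def2-SVP in the gas phase, the energies are given in electronic energy and a barrier is counted from the separated molecules, unless something else is named. In the calculation, going from the 3,5-difluorophenyl member to the 2-chlorophenyl member lowers the barrier in electronic energy above the separated molecules at ωB97M-V/def2-TZVP//B3LYP-D3(BJ)/def2-SVP in the gas phase by 2.0 kcal/mol, from 3.9 kcal/mol to 1.9 kcal/mol.

Now the transition states. The 3,5-difluorophenyl member has a chair, with C1, C5, O4, B9, O3 and C8 as a ring of six reacting atoms. The 2-chlorophenyl member has a chair with a ring of six reacting atoms. The bond to ask about next is C1-C5, at the carbon that bears the varied group; then come B9-O4 and O3-B9. How far has each of them come? For this question, the bond orders are of Wiberg's kind, in the IAO basis, at B3LYP-D3(BJ)/def2-SVP. Across these three bonds, the two members are about the same in the mean share of their change in bond order that the three forming and breaking bonds have made, the share of its change in bond order that C1-C5 has made, the share of its change in bond order that B9-O4 has made, the share of its change in bond order that O3-B9 has made and the synchronicity, all at the transition state.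

Within each member, the two bonds at boron can be set against each other. At the transition state of the 3,5-difluorophenyl member, B9-O4 is further along than O3-B9, and at the transition state of the 2-chlorophenyl member, O3-B9 is less advanced than B9-O4. Where on the path does the saddle point lie? The transition state is central in both members.

For the end of the step, the calculation has it that the reaction energy in electronic energy between the separate, relaxed molecules of the two sides at ωB97M-V/def2-TZVP//B3LYP-D3(BJ)/def2-SVP in the gas phase for the 3,5-difluorophenyl member, -25.7 kcal/mol, is higher than that for the 2-chlorophenyl member, -27.1 kcal/mol. Finally, at the geometry's own level, the barrier in electronic energy above the separated molecules at B3LYP-D3(BJ)/def2-SVP in the gas phase for the 3,5-difluorophenyl member, -1.3 kcal/mol, is higher than that for the 2-chlorophenyl member, -3.4 kcal/mol.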